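Read the bonds off the drawn step, `C[C@H:7]1[CH:8]=[C:5](c2ccccc2F)[O:9]1>>C/[CH:7]=[CH:8]/[C:5](c1ccccc1F)=[O:9]`. O9-C7 breaks, and that is the one bond lost outright. No bond forms between atoms that were apart. The other three changes are changes of order: O9-C5 rises to a double bond, C8-C7 rises to a double bond, and C5-C8 drops to a single bond. Now look at what you start from: a four-membered ring of C7, C8, C5 and O9, with a methyl group on C7 and a fluorinated phenyl ring on C5. Neither group carries a bond that changes, so both simply stay where they are drawn. What you end with is an open chain, with O9 as a carbonyl oxygen on C5. As drawn, from left to right, this step is a four-electron ring opening of a 2H-oxete.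

Where does the geometry come from? The saddle point and the minima on both sides were optimised at B3LYP-D3(BJ)/def2-SVP, and every other level you meet here is a single point on those geometries. That leaves three questions open. What does going from the level of the geometries to each of the others do to the barrier? How high is the barrier at each of them? And what reaction energy comes with each? For all that follows, the level is B3LYP-D3(BJ)/def2-SVP in the gas phase and the energies are given in electronic energy, unless something else is named; a barrier is counted from the reactant at its lowest located minimum.

Take the shifts now, one level at a time. Begin with the two levels that share one basis set. Set against B3LYP-D3(BJ)/def2-SVP, B3LYP/6-31G(d)//B3LYP-D3(BJ)/def2-SVP moves the barrier, counted from the reactant at its lowest located minimum, by 0.1 kcal/mol, which counts as about the same, both in electronic energy in the gas phase. For the second of that pair, set against B3LYP-D3(BJ)/def2-SVP, B3LYP-D3(BJ)/6-31G(d)//B3LYP-D3(BJ)/def2-SVP moves the barrier, counted from the reactant at its lowest located minimum, by 0.6 kcal/mol, which counts as about the same, both in electronic energy in the gas phase. Now you leave that basis set. Three further levels remain, and you take them in turn, starting with the two that share a basis set of their own. Set against B3LYP-D3(BJ)/def2-SVP, PBE0-D3(BJ)/def2-TZVP//B3LYP-D3(BJ)/def2-SVP raises the barrier, counted from the reactant at its lowest located minimum, by 2.4 kcal/mol, both in electronic energy in the gas phase. For the second of these, set against B3LYP-D3(BJ)/def2-SVP, ωB97M-V/def2-TZVP//B3LYP-D3(BJ)/def2-SVP raises the barrier, counted from the reactant at its lowest located minimum, by 2.8 kcal/mol, both in electronic energy in the gas phase. That leaves one level, whose basis set stands alone in this series. Set against B3LYP-D3(BJ)/def2-SVP, ωB97X-D/6-311+G(d,p)//B3LYP-D3(BJ)/def2-SVP raises the barrier, counted from the reactant at its lowest located minimum, by 2.7 kcal/mol, both in electronic energy in the gas phase.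

You have the shifts; now you want the barriers themselves. Keep the same order of levels, with the level of the geometries at the head. The barrier in electronic energy above the reactant at its lowest located minimum in the gas phase, always with the saddle point and the minima on both sides as optimised at B3LYP-D3(BJ)/def2-SVP, comes to 23.0 kcal/mol at B3LYP-D3(BJ)/def2-SVP, 23.0 kcal/mol at B3LYP/6-31G(d), 22.5 kcal/mol at B3LYP-D3(BJ)/6-31G(d), 25.5 kcal/mol at PBE0-D3(BJ)/def2-TZVP, 25.8 kcal/mol at ωB97M-V/def2-TZVP and 25.7 kcal/mol at ωB97X-D/6-311+G(d,p).

What about the other end of the step, the open chain set against the ring? Take the energies in the same order. The level of the geometries has a reaction energy in electronic energy between the separate, relaxed molecules of the two sides at B3LYP-D3(BJ)/def2-SVP in the gas phase that comes to -25.1 kcal/mol. The pair that shares one basis set brings a reaction energy in electronic energy between the separate, relaxed molecules of the two sides at B3LYP/6-31G(d)//B3LYP-D3(BJ)/def2-SVP in the gas phase that comes to -24.8 kcal/mol and a reaction energy in electronic energy between the separate, relaxed molecules of the two sides at B3LYP-D3(BJ)/6-31G(d)//B3LYP-D3(BJ)/def2-SVP in the gas phase that comes to -25.3 kcal/mol. Next stands a reaction energy in electronic energy between the separate, relaxed molecules of the two sides at PBE0-D3(BJ)/def2-TZVP//B3LYP-D3(BJ)/def2-SVP in the gas phase that comes to -19.8 kcal/mol. The remaining two levels carry a reaction energy in electronic energy between the separate, relaxed molecules of the two sides at ωB97M-V/def2-TZVP//B3LYP-D3(BJ)/def2-SVP in the gas phase that comes to -21.1 kcal/mol and a reaction energy in electronic energy between the separate, relaxed molecules of the two sides at ωB97X-D/6-311+G(d,p)//B3LYP-D3(BJ)/def2-SVP in the gas phase that comes to -22.3 kcal/mol.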